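Two bonds have to be made in `C[CH:9]=[N+:4]=[N-:7].C[Si](C)(C)CC[C:5]#[CH:6]>>C[Si](C)(C)CC[C:5]1=[CH:6][C@H:9](C)[N:4]=[N:7]1`: C9-C6 and N7-C5. C9 is the diazo carbon and carries a methyl group and a hydrogen. N7 is the outer nitrogen of the diazo unit. C6 is the terminal carbon of the alkyne, and C5 is the inner one, which carries the chain ending in the trimethylsilyl group. Nothing is drawn as breaking outright. C9-N4 drops to a single bond, and C6-C5, a triple bond on the left, stands as a double bond on the right. The product as drawn holds a ring of five atoms, C5, C6, C9, N4 and N7, and C9 is a stereocentre. As drawn, from left to right, this step is a 1,3-dipolar cycloaddition of a diazo compound to an alkyne.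

The saddle point and the minima on both sides were optimised at B3LYP-D3(BJ)/def2-SVP, and at the saddle point the reacting atoms form a ring of five atoms. Every other level enters as a single point on those structures. Two questions are open for this one saddle point. How far from the barrier at the level of the optimisation does each of the other levels stand? And how high is the barrier at each of them? For the energies that come next, the level is B3LYP-D3(BJ)/def2-SVP in the gas phase, the energies are given in electronic energy and a barrier is counted from the separated molecules, unless something else is named.

Three single-point levels stand beside the level of the optimisation, and each is taken in turn. For the first of them, set against B3LYP-D3(BJ)/def2-SVP, B3LYP/6-31G(d)//B3LYP-D3(BJ)/def2-SVP raises the barrier, counted from the separated molecules, by 6.4 kcal/mol; both barriers are in electronic energy in the gas phase. The second carries another functional and another basis set, and here set against B3LYP-D3(BJ)/def2-SVP, M06-2X/6-311+G(d,p)//B3LYP-D3(BJ)/def2-SVP raises the barrier, counted from the separated molecules, by 3.6 kcal/mol; both barriers are in electronic energy in the gas phase. For the third, set against B3LYP-D3(BJ)/def2-SVP, ωB97X-D/def2-SVP//B3LYP-D3(BJ)/def2-SVP raises the barrier, counted from the separated molecules, by 3.2 kcal/mol; both barriers are in electronic energy in the gas phase. With these differences stated, the barriers themselves can be set down in the same order of levels. With the saddle point and the minima on both sides kept as optimised at B3LYP-D3(BJ)/def2-SVP, the barrier in electronic energy above the separated molecules in the gas phase comes to 10.5 kcal/mol at B3LYP-D3(BJ)/def2-SVP, 16.9 kcal/mol at B3LYP/6-31G(d), 14.1 kcal/mol at M06-2X/6-311+G(d,p) and 13.7 kcal/mol at ωB97X-D/def2-SVP.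

Which reaction energy belongs to each level, from the two separated reactants to the ring product? The level of the optimisation gives a reaction energy of -58.5 kcal/mol at B3LYP-D3(BJ)/def2-SVP in the gas phase, in electronic energy, between the separate, relaxed molecules of the two sides. The first single point gives a reaction energy of -54.5 kcal/mol at B3LYP/6-31G(d)//B3LYP-D3(BJ)/def2-SVP in the gas phase, in electronic energy, between the separate, relaxed molecules of the two sides. The second comes out with a reaction energy of -57.6 kcal/mol at M06-2X/6-311+G(d,p)//B3LYP-D3(BJ)/def2-SVP in the gas phase, in electronic energy, between the separate, relaxed molecules of the two sides. The third completes the series with a reaction energy of -64.2 kcal/mol at ωB97X-D/def2-SVP//B3LYP-D3(BJ)/def2-SVP in the gas phase, in electronic energy, between the separate, relaxed molecules of the two sides.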